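Drawn: `O(C([CH:2]=[CH2:9])=O)/N=C(\N1N=C(C[C@@H]1c1ccc(C(F)(F)F)cc1)c1c(Cl)cc(Cl)cc1)C.c1(ccc(cc1)[C:7]#[N+:4][O-:3])F>>C/C(N1N=C(C[C@@H]1c1ccc(cc1)C(F)(F)F)c1ccc(cc1Cl)Cl)=N/OC([C@@H:2]1[CH2:9][C:7](=[N:4][O:3]1)c1ccc(cc1)F)=O`. Read left to right, the step is a cycloaddition of a nitrile oxide to a terminal alkene.

Reading the left side: C7 of the nitrile oxide carries the fluorophenyl ring and is triply bonded to N4, and N4 bears O3. In the substrate C2 and C9 are the doubly bonded carbons, with C9 the methylene end and C2 carrying the ester carbonyl. The ester oxygen links on to the nitrogen of a carbon-nitrogen double bond. Beyond that sits a five-membered ring holding two nitrogens, with a dichlorophenyl group and a trifluoromethylphenyl group on it. Reading the right side: C9-C7 forms, C2-O3 forms, and C9-C2 becomes a single bond. In the product C7-N4 is a double bond. The product holds a new five-membered ring of one oxygen, one nitrogen and three carbons.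

The forecaster was shown the structures, the changing bonds, the method and the questions, but no number. The forecaster pictured an early, asynchronous transition state with C9-C7 clearly more advanced than C2-O3. It reasoned that the terminal carbon was the less hindered end and that the carbon-carbon bond would give the larger overlap and the greater energetic gain. It expected C2-O3 to be the longer of the forming bonds because the oxygen end of the dipole should be slower to bond at the ester-bearing carbon.

On the barrier the forecaster reasoned that the ester group should withdraw density from the alkene and lower its acceptor orbital. It thought the oxime-derived ester a somewhat stronger acceptor than a simple alkyl ester. It judged that this should bring the barrier below those of simple nitrile oxide additions to unactivated alkenes. It argued that dispersion contact between the aryl ring of the dipole and the large substrate should lower the barrier a little further.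

Now the calculation. OrbMol v2 (a neural network potential) provided the energies and coordinates. The potential was built to copy ωB97M-V with def2-TZVPD. Geometries and energies both include a correction from a small network taught on similar steps at the potential's target DFT level. Gas-phase electronic energy is meant, counted from the separate molecules.

The climb comes out as a 7.8 kcal/mol barrier. The blind guess of 9.0 kcal/mol for the barrier proved 1.2 kcal/mol too high. Across the whole step there is an energy change of -48.1 kcal/mol between the separate, relaxed molecules of the two sides. The path started from a single starting conformer.

Next, the saddle point itself. Bond orders (Wiberg) and charges are those of GFN2-xTB. The forming bonds there show C9-C7 with a bond order of 0.30 in the transition state and C2-O3 with a bond order of 0.18. Next to them sit C9-C2 with a bond order of 1.63, C7-N4 with a bond order of 2.05 and N4-O3 with a bond order of 1.41.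

For scale, the new ring has C9-C7 measuring 1.50 Å at the path's end and C2-O3 measuring 1.44 Å in the path's last minimum.

Back at the saddle point, the carbon-carbon contact comes out with C9-C7 at 2.10 Å at the saddle. The guess of 2.21 Å for C9-C7 proved 0.11 Å too long. The carbon-oxygen contact comes out with C2-O3 measuring 2.29 Å in the transition state. The guess of 2.38 Å for C2-O3 came out 0.09 Å too long.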